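Bonds to track in `C([CH:8]=[CH2:5])N(C(=O)Nc1cccc(c1)C(F)(F)F)c1c(N)ccc([c:1]1)Cl>>c1cc(NC(N2C[CH:8][CH2:5][c:1]3c(ccc(c23)N)Cl)=O)cc(C(F)(F)F)c1`: C5-C1 and C5-C8. C5-C1 forms, and C5-C8 becomes single. No bond breaks as drawn. This is a six-membered ring closure by an aryl radical onto an allyl group.

Reading the neighbours: C1 is the radical carbon of the aromatic ring, and its two ring neighbours carry the chlorine and the urea nitrogen. That nitrogen also bears the allyl group, with C8 as the inner alkene carbon and C5 as the terminal one. The urea carbonyl goes on to a second nitrogen, which holds an aryl ring with a trifluoromethyl group. An amino group sits on the ring too, on the other side of the nitrogen-bearing carbon. In the product the radical centre is C8, inside the new ring.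

Open questions. How far apart are C5 and C1 in the transition structure? How much has C5-C8 stretched there? What is the barrier, and where does the step land?

Geometry goes ahead of energy. The calculation finds C5-C1 measuring 2.36 Å at the transition state, with C5-C8 at 1.34 Å at the transition state. For reference, C5-C8 is bracketed by a C5-C8 distance of 1.32 Å at the start of the path and a C5-C8 distance of 1.49 Å at the path's product end. For the new bond there is a C5-C1 distance of 1.51 Å at the path's product end.

Now for the energies: the zero is the reactant-side minimum, with gas-phase free energy (low modes after Grimme, 298 K, 1 atm). The source of the energies and structures is a neural network potential, OrbMol v2. How high is the climb? This step has a barrier of 2.9 kcal/mol. And the overall balance? The step carries a -39.5 kcal/mol reaction energy, from the first minimum to the last. One starting conformer lies behind the barrier. The potential was trained to match ωB97M-V/def2-TZVPD.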